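`O=CC[C@@H:2]1[O:6][CH2:8]1`

Four changes among the named atoms define this step. C2-H8 forms, C8-H8 breaks and C2-C8 breaks. The fourth bond, C8-O6, is drawn single in the reactant and double in the product, so it rises to a double bond.

The reactant `O=CC[C@@H:2]1[O:6][CH2:8]1` is an epoxide: C2, O6 and C8 make up a three-membered ring as drawn, and C2 carries a side chain that ends in an aldehyde group. The named hydrogen H8 sits on C8. In the product `O=CC[CH2:2][O+:6]=[CH-:8]` the ring is open. The former H8 now stands on C2, O6 remains bonded to both carbons, and the drawn structure places a positive formal charge on O6 and a negative one on C8. The aldehyde group and the methylene group next to it are drawn alike on both sides of the equation.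

At the saddle point, three of the four named atoms form a ring, and one of the changing bonds lies outside that ring.

The structures tell which bonds change; they leave the cost open. How high is the barrier for moving H8 across while the carbon-carbon bond of the epoxide opens? How does the answer depend on the level chosen for the energy? The saddle point and the minima on both sides of it were optimised once, and every other level enters as a single point on those geometries. For what comes next, the level is B3LYP-D3(BJ)/def2-SVP in the gas phase and the energies are given in electronic energy, unless something else is named; a barrier is counted from the minimum at the reactant end of the path.

The shifts are taken one level at a time. For the single points with the triple-zeta basis, set against B3LYP-D3(BJ)/def2-SVP, M06-2X/def2-TZVP//B3LYP-D3(BJ)/def2-SVP moves the barrier, counted from the minimum at the reactant end of the path, by 0.7 kcal/mol, which counts as about the same, both in electronic energy in the gas phase. For the remaining level, set against B3LYP-D3(BJ)/def2-SVP, ωB97M-V/def2-TZVP//B3LYP-D3(BJ)/def2-SVP lowers the barrier, counted from the minimum at the reactant end of the path, by 2.4 kcal/mol, both in electronic energy in the gas phase.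

The barriers themselves come in the same order of levels: on the geometries optimised at B3LYP-D3(BJ)/def2-SVP, the saddle point's and those of the minima on both sides, the barrier in electronic energy above the minimum at the reactant end of the path in the gas phase comes to 80.0 kcal/mol at B3LYP-D3(BJ)/def2-SVP, 79.4 kcal/mol at M06-2X/def2-TZVP and 77.6 kcal/mol at ωB97M-V/def2-TZVP.

There remains the question of where the ring-opened product lies relative to the epoxide. The geometry's own level yields a 46.3 kcal/mol reaction energy in electronic energy between the minima at the two ends of the path at B3LYP-D3(BJ)/def2-SVP in the gas phase. The next level in the sequence returns a 49.4 kcal/mol reaction energy in electronic energy between the minima at the two ends of the path at M06-2X/def2-TZVP//B3LYP-D3(BJ)/def2-SVP in the gas phase. The third value obtained for this pair of minima is a 46.7 kcal/mol reaction energy in electronic energy between the minima at the two ends of the path at ωB97M-V/def2-TZVP//B3LYP-D3(BJ)/def2-SVP in the gas phase.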